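`CO[C:1]1=[C:2](Cl)[CH2:4][C:7](=O)[O:8][CH2:6]1`

A methoxy group sits on C1 and a chlorine atom on C2, the two carbons of the ring double bond in `CO[C:1]1=[C:2](Cl)[CH2:4][C:7](=O)[O:8][CH2:6]1`, and the methylene carbons C4 and C6 are bonded to C2 and C1 respectively. The step as drawn is `CO[C:1]1=[C:2](Cl)[CH2:4][C:7](=O)[O:8][CH2:6]1>>CO[C:1]([C:2](Cl)=[CH2:4])=[CH2:6].O=[C:7]=[O:8]`. The step drawn here, read from left to right, is a retro-hetero-Diels-Alder loss of carbon dioxide from a 3,6-dihydro-2-pyranone to a diene.

The reactant is a single six-membered ring and a cyclic ester: C7 is the carbonyl carbon, bonded to C4 on one side and to the ring oxygen O8 on the other, and O8 is bonded in turn to C6. The product side holds two molecules. One is the open-chain diene `[CH2:4]=[C:2](Cl)[C:1](=[CH2:6])OC`, whose inner carbons are C1 and C2 and whose methylene ends are C4 and C6. The other is carbon dioxide, `O=[C:7]=[O:8]`, built from C7, its carbonyl oxygen and O8. Two bonds break, C4-C7 and C6-O8, and these are the two ring bonds that separate the ester unit from the four carbons C1, C2, C4 and C6. C4-C2 rises to a double bond, and C1-C6 rises to a double bond. C2-C1 drops to a single bond. O8-C7 rises to a double bond, and C7 then carries two doubly bonded oxygen atoms.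

Both reaction energies are differences between the separate, relaxed molecules of the two sides, product side less reactant side; the class is one in which one molecule becomes two; geometries, harmonic frequencies and energies are all computed at B3LYP-D3(BJ)/def2-SVP in the gas phase; 298.15 K, every species an ideal gas at 1 atm. For this step the calculation gives a reaction energy of -1.8 kcal/mol in electronic energy and of -15.6 kcal/mol in free energy: its correction is -13.8 kcal/mol. -11.1 kcal/mol is the entropy term by itself: splitting one molecule into two trades vibration for translation and rotation; zero-point energy and thermal enthalpy make up the other -2.7 kcal/mol of the correction. Leaving the class aside and counting all 8,144 computed steps in which one molecule becomes two, none larger than 24 non-hydrogen atoms, -15.1 kcal/mol is the median correction, and from -17.1 kcal/mol to -13.3 kcal/mol lie four in five; so a step of no known class is estimated by its electronic reaction energy less 15.1 kcal/mol, with 2.0 kcal/mol as the margin. The margin is too narrow for some kinds of splitting, though, which take off about 18 kcal/mol. Narrowed to this class (492 counted steps) the median correction is -14.5 kcal/mol and four in five fall between -15.2 kcal/mol and -13.7 kcal/mol; the step told here stands inside that range. For a further step of the class: take 14.5 kcal/mol off its electronic reaction energy to obtain the one in free energy; margin 0.8 kcal/mol (how far that range reaches from its median); the margins told here describe the correction's spread, not the reaction energy's accuracy. This step by the coarser rule: -16.9 kcal/mol, against -15.6 kcal/mol from the calculation, a gap of 1.3 kcal/mol, inside that rule's margin of 2.0 kcal/mol. With the class's median instead, -1.8 kcal/mol less 14.5 kcal/mol makes -16.3 kcal/mol, 0.7 kcal/mol away from the computed -15.6 kcal/mol, inside the class's margin of 0.8 kcal/mol; here the class's rule comes nearer.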